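Which bonds have to be made and broken is read from the labelled reaction: `CC(C)(C)[C@@H:8]1[CH2:3][C@H:11]2[CH:5]=[CH:4][C@@H:1]1[CH:7]=[CH:2]2>>CC(C)(C)[CH:8]=[CH2:3].[cH:11]1[cH:5][cH:4][cH:1][cH:7][cH:2]1`. The step drawn here, read from left to right, is a retro-Diels-Alder loss of an alkene from a bicyclooctadiene to an arene.

Two bonds break, C11-C3 and C1-C8, and no pair of atoms that stands apart in the reactant ends up bonded. The remaining changes are changes of bond order between atoms already joined.

The reactant is a neutral hydrocarbon with eight ring carbons. C1 and C11 are its bridgeheads, each bearing one hydrogen, and three two-carbon bridges join them. One bridge runs through C4 and C5, which share a double bond. A second runs through C7 and C2, which also share a double bond. The third is saturated and runs from C1 through C8 and C3 to C11. C8 carries a tert-butyl group and one hydrogen, and C3 is a methylene carbon. Each of the four alkene carbons bears one hydrogen, and the tert-butyl group is the only substituent on the framework. C1, C8 and C11 are stereocentres as drawn.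

The two unsaturated bridges and the two bridgeheads make up a six-membered ring, and the saturated bridge spans it from C1 to C11. The two bonds that break are the two ends of this bridge: C1-C8 at the substituted carbon and C11-C3 at the methylene carbon.

In the same step, C8-C3 rises to a double bond, while C11-C5, C11-C2, C4-C1 and C1-C7 gain double-bond character. C5-C4 and C7-C2, double in the reactant, are bonds of the arene ring in the product. That ring is benzene, six carbons with six bonds alike and one hydrogen on each carbon. The new alkene has C8 bearing the tert-butyl group and one hydrogen, and C3 bearing two hydrogens. Neither product has a stereocentre.

Counted from the reactant at its lowest located minimum; in this class one molecule passes through the saddle point; all at B3LYP-D3(BJ)/def2-SVP, geometries and harmonic frequencies too, as an ideal gas at 298.15 K and 1 atm. The Gibbs free energy of activation is the electronic barrier plus the changes in zero-point energy and thermal enthalpy, plus the entropy term, which is minus the temperature times the change in entropy. In electronic energy 29.0 kcal/mol, in free energy 26.0 kcal/mol: this reaction's correction comes to -3.0 kcal/mol. The entropy term alone comes to -0.8 kcal/mol: a single molecule keeps its translation and nearly all its rotation on the way to the saddle point. Over 113 counted reactions of the class: a median of -3.0 kcal/mol, -3.4 kcal/mol to -2.7 kcal/mol for four in five; here it lies inside that range. Among these reactions a correction of -3.0 kcal/mol brought the electronic barrier to the one in free energy, within a margin of 0.4 kcal/mol, in at least four cases in five. Here: 26.0 kcal/mol with the median correction, 26.0 kcal/mol by the calculation: 0.0 kcal/mol apart, inside the margin. With the geometries unchanged, a better level, ωB97M-V/def2-TZVP, gives this step an electronic barrier of 36.2 kcal/mol.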